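The 4-fluorophenyl member is drawn as `C[C:3]([CH3:9])=[C:2](C)[CH-:10][N+:1]#[C:6]c1ccc(F)cc1>>C[C:3](=[CH2:9])/[C:2](C)=[CH:10]\[N:1]=[CH:6]\c1ccc(F)cc1`, and the cyano member as `C[C:3]([CH3:9])=[C:2](C)[CH-:10][N+:1]#[C:6]C#N>>C[C:3](=[CH2:9])/[C:2](C)=[CH:10]\[N:1]=[CH:6]\C#N`. Taken from left to right as drawn, each of the two reactions is a [1,6] shift of hydrogen from a methyl group, cis to the dipole on the far carbon of the vinyl group, to the nitrile carbon of a C-vinyl nitrile ylide, giving a 2-azatriene.

Both reactions share one labelled frame. On the left-hand side, C3 and C2 are joined by a double bond; C3 carries the methyl carbon C9 and a second methyl group, C2 carries a methyl group and C10, and C10 is bonded through N1 to C6. Each left-hand side is one overall neutral molecule with formal charges on neighbouring atoms, negative on C10 and positive on N1, and with a carbon-nitrogen triple bond at C6. Each right-hand side is one molecule with no formal charges. H9 is bonded to C9 on the left and to C6 on the right: H9-C6 forms and H9-C9 breaks. C9-C3 rises to a double bond, C3-C2 drops to a single bond, and C2-C10 rises to a double bond. The carbon-nitrogen triple bond at C6 is drawn as a double bond on the right. The two members differ in the group on C6: a 4-fluorophenyl group in the 4-fluorophenyl member, a cyano group in the cyano member. On both sides of each reaction this group stands directly on C6, an atom whose bonds change, and next to N1. On the right, C6 carries this group and the former H9. C9 stands at the other end of the chain. The fluorine atom of the 4-fluorophenyl group occupies the ring position opposite the carbon bonded to C6.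

The four numbers rest on the structures optimised at B3LYP-D3(BJ)/def2-SVP; one definition serves both members: right-hand side less left-hand side, taken between the reactant and the product, each at its lowest located minimum; lower means more negative or less positive, and a lower member is named only where the two differ by more than 1.0 kcal/mol; the four reaction energies are electronic energies, computed for the gas phase. At M06-2X/def2-TZVP the reaction energy of the 4-fluorophenyl member is -27.5 kcal/mol and that of the cyano member -23.3 kcal/mol: a difference of 4.2 kcal/mol, and the 4-fluorophenyl member lies lower. At ωB97M-V/def2-TZVP, -28.1 kcal/mol is computed as the reaction energy of the 4-fluorophenyl member, -24.3 kcal/mol as that of the cyano member; the two differ by 3.8 kcal/mol, with the 4-fluorophenyl member the lower. Subtracting the 4-fluorophenyl member's reaction energy from the cyano member's gives the energy of a formal exchange: the cyano member's reaction forwards, the 4-fluorophenyl member's backwards. As the level changes, the 4-fluorophenyl member's reaction energy shifts by -0.6 kcal/mol, the cyano member's by -1.0 kcal/mol; that takes the difference from +4.2 kcal/mol to +3.8 kcal/mol: a change of 0.4 kcal/mol. Within the class (123 counted pairs from 113 reactions), this change of level shifts a reaction energy by 1.0 kcal/mol and the difference within a pair by 0.4 kcal/mol, median sizes; in eight pairs out of ten the difference changes by at most 0.6 kcal/mol; a lower member can be named at M06-2X/def2-TZVP in 85 pairs: at ωB97M-V/def2-TZVP the same member is lower in 70, the other in none, and the call is too close in 15; this pair is one of the pairs counted for the class. If a further pair from the class is to be judged, carry the difference at M06-2X/def2-TZVP over unchanged; eight times out of ten the difference at ωB97M-V/def2-TZVP lies within 0.6 kcal/mol of that; the ranking is kept in 70 of 85 ranked pairs; a difference changes by 0.4 kcal/mol in the median, a reaction energy on its own shifts by 1.0 kcal/mol: at least twice as much; agreement between the two settings is counted; the accuracy of either level is a separate matter. In this pair the difference changes by 0.4 kcal/mol, within the rule's 0.6 kcal/mol; and the 4-fluorophenyl member keeps the lower reaction energy from M06-2X/def2-TZVP to ωB97M-V/def2-TZVP.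

How often such an estimate holds was counted on some computed cases of the class; for further cases it may hold less often.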